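`Clc1cccc(-[n:3]2[n:6][cH:9][n:7][n:5]2)c1`

How high is the barrier for this ring to lose dinitrogen, and what does it come to at other levels of theory?

Let us begin with the drawing, before any energy. The reactant is a five-membered ring of four nitrogen atoms and one carbon atom. N3 carries a chlorophenyl group, with the chlorine meta to N3, and has N5 and N6 as its neighbours in the ring. C9 bears the one ring hydrogen and stands between N6 and N7. Here is the step as drawn: `Clc1cccc(-[n:3]2[n:6][cH:9][n:7][n:5]2)c1>>Clc1cccc([N-:3][N+:6]#[CH:9])c1.[N:7]#[N:5]`. As drawn, from left to right, this step is a loss of dinitrogen from a 2-substituted tetrazole to a nitrile imine.

Now read the two sides against each other. C9-N7 breaks, and N3-N5 breaks. N5 and N7 depart as one small molecule. What stays behind is an open chain: the aryl group on N3, then N6, then C9, with a formal negative charge on N3 and a formal positive charge on N6. The saddle point and the minima on both sides were optimised at B3LYP-D3(BJ)/def2-SVP in the gas phase, and every other level here is a single point on those geometries. So three questions are open. How high is the saddle point? What do the other levels give for it? How far does each of them stand from the level of the geometry?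

Throughout, unless the sentence names something else, read every energy as electronic energy at B3LYP-D3(BJ)/def2-SVP in the gas phase and every barrier as measured from the reactant at its lowest located minimum. For the saddle point, the calculation finds a barrier that comes to 39.8 kcal/mol above the reactant at its lowest located minimum, in electronic energy at B3LYP-D3(BJ)/def2-SVP in the gas phase. The first single point yields a barrier that comes to 39.5 kcal/mol above the reactant at its lowest located minimum, in electronic energy at B3LYP/def2-SVP//B3LYP-D3(BJ)/def2-SVP in the gas phase. The second single point returns a barrier that comes to 49.2 kcal/mol above the reactant at its lowest located minimum, in electronic energy at M06-2X/6-31G(d)//B3LYP-D3(BJ)/def2-SVP in the gas phase.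

Now the two ends of the arrow, the ring on one side and the chain with its dinitrogen on the other. Here the calculation has a reaction energy of 20.6 kcal/mol between the separate, relaxed molecules of the two sides, in electronic energy at B3LYP-D3(BJ)/def2-SVP in the gas phase. The first single point yields a reaction energy of 17.3 kcal/mol between the separate, relaxed molecules of the two sides, in electronic energy at B3LYP/def2-SVP//B3LYP-D3(BJ)/def2-SVP in the gas phase. The second returns a reaction energy of 25.3 kcal/mol between the separate, relaxed molecules of the two sides, in electronic energy at M06-2X/6-31G(d)//B3LYP-D3(BJ)/def2-SVP in the gas phase.

That leaves the last question, taken in the same order. For the first single point, with B3LYP-D3(BJ)/def2-SVP as the reference, B3LYP/def2-SVP//B3LYP-D3(BJ)/def2-SVP moves the barrier, counted from the reactant at its lowest located minimum, by no more than 0.3 kcal/mol, in electronic energy in the gas phase: the two values count as about the same. For the second, with B3LYP-D3(BJ)/def2-SVP as the reference, M06-2X/6-31G(d)//B3LYP-D3(BJ)/def2-SVP gives a barrier, counted from the reactant at its lowest located minimum, that is 9.4 kcal/mol higher, in electronic energy in the gas phase. Outside that comparison, ωB97M-V/def2-TZVP, which benchmarks usually find more accurate, gives this step a reaction energy of +21.2 kcal/mol on the same geometries. ωB97M-V/def2-TZVP also gives this step a barrier of 47.4 kcal/mol, though there it is not clearly the better level.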